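`[CH:2]#[N+:3][S-:8].CC[CH:6]=[C:7](C)C>>CC[C@H:6]1[S:8][N:3]=[CH:2][C:7]1(C)C`

`N#CC[C:2]#[N+:3][S-:8].CC[CH:6]=[C:7](C)C>>CC[C@H:6]1[S:8][N:3]=[C:2](CC#N)[C:7]1(C)C`

One class holds both reactions shown: taken from left to right as drawn, either one is a 1,3-dipolar cycloaddition of a nitrile sulfide to an alkene.

Both members share one alkene, which carries an ethyl group on C6 and two methyl groups on C7, and both share the reacting chain of C2, N3 and S8 in the nitrile sulfide. On the left-hand side of each reaction stand two separate molecules, this alkene and a nitrile sulfide; on the right-hand side stands one molecule, built around a five-membered ring of S8, N3, C2, C7 and C6. Two bonds form and join the partners: C2-C7 links C2 to the alkene carbon with the two methyl groups, and S8-C6 links sulfur to the alkene carbon with the ethyl group. C7-C6 drops to a single bond. C2-N3, a triple bond on the left-hand side, is drawn as a double bond on the right-hand side. The formal charges on N3 and S8 are absent from the product as drawn. None of the drawn bonds is gone entirely. The one group that is changed sits directly on C2, an atom whose bonds change, on both sides of the reaction. In the hydrogen member, C2 carries a hydrogen atom. In the cyanomethyl member, C2 carries a cyanomethyl group, its methylene carbon bonded to C2 and its cyano group bonded to that methylene carbon.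

Two reaction energies within 1.0 kcal/mol of each other are too close to call; otherwise the more negative one is named as the lower; the same structures, those optimised at B3LYP-D3(BJ)/def2-SVP, are used at both levels; neither the kind of energy nor the medium changes: each number is an electronic reaction energy in the gas phase; one definition serves both members: right-hand side less left-hand side, taken between the separate, relaxed molecules of the two sides.

Taken at B3LYP-D3(BJ)/def2-SVP, the reaction energy is -45.2 kcal/mol in the hydrogen member's case and -50.3 kcal/mol in the cyanomethyl member's: a difference of 5.1 kcal/mol, and the cyanomethyl member lies lower.

The hydrogen member has a reaction energy of -52.9 kcal/mol at ωB97M-V/def2-TZVP, the cyanomethyl member one of -58.9 kcal/mol; the difference comes to 6.0 kcal/mol, and the lower value belongs to the cyanomethyl member.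

Subtracting the hydrogen member's reaction energy from the cyanomethyl member's gives the energy of a formal exchange: the cyanomethyl member's reaction forwards, the hydrogen member's backwards.

The hydrogen member's reaction energy shifts by -7.7 kcal/mol between B3LYP-D3(BJ)/def2-SVP and ωB97M-V/def2-TZVP; the cyanomethyl member's shifts by -8.6 kcal/mol: the difference goes from -5.1 kcal/mol to -6.0 kcal/mol, a change of 0.9 kcal/mol.

Within the class (1,143 counted pairs from 638 reactions), signs aside, the median is 7.4 kcal/mol for a reaction energy's shift and 0.5 kcal/mol for a difference's change, and 1.1 kcal/mol bounds the change in eight pairs out of ten; ranking is possible at B3LYP-D3(BJ)/def2-SVP for 887 pairs: at ωB97M-V/def2-TZVP the ranking comes out the same in 804, opposite in none, too close to call in 83; this pair was itself counted for the class.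

Looking ahead to the next pair of this class, carry the difference at B3LYP-D3(BJ)/def2-SVP over unchanged; eight times out of ten the difference at ωB97M-V/def2-TZVP lies within 1.1 kcal/mol of that; of the 887 ranked pairs the ranking survives in 804; single reaction energies are shifted at least twice as much, 7.4 kcal/mol against 0.5 kcal/mol in the median; the accuracy of either level is not what these counts test.

Held against that rule, this pair's difference changes by 0.9 kcal/mol, within the rule's 1.1 kcal/mol; at B3LYP-D3(BJ)/def2-SVP as at ωB97M-V/def2-TZVP, the lower reaction energy belongs to the cyanomethyl member.

How often such an estimate holds was counted on some computed cases of the class; for further cases it may hold less often.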